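`C[c:6]1[n:3][n:5][n:7](Cc2ccccc2)[n:4]1`

The bonds to watch are C6-N3 and N7-N5, and you find both in this reaction: `C[c:6]1[n:3][n:5][n:7](Cc2ccccc2)[n:4]1>>C[C:6]#[N+:4][N-:7]Cc1ccccc1.[N:3]#[N:5]`. As drawn, from left to right, this step is a loss of dinitrogen from a 2,5-disubstituted tetrazole to a nitrile imine.

What is the reactant? Start with `C[c:6]1[n:3][n:5][n:7](Cc2ccccc2)[n:4]1`, a five-membered ring of one carbon and four nitrogen atoms. Walk round it with the labels: C6 is joined to N3, N3 to N5, N5 to N7, N7 to N4, and N4 back to C6. What sits on those atoms? C6 carries a methyl group. N7 carries a benzyl group, a methylene linked to a phenyl ring. N3, N5 and N4 carry no substituent at all.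

Which bonds go? C6-N3 breaks, and N7-N5 breaks. Look at where they stand in the ring: the two bonds share no atom. Cut both and you have two fragments, one of two atoms and one of three. The fragment of two atoms holds N3 and N5. The fragment of three atoms holds C6, N4 and N7, and it still carries both substituents.

And what is new in the products? One is `[N:3]#[N:5]`, in which N3 and N5 are joined by a triple bond and bear nothing else. The other is the open chain `C[C:6]#[N+:4][N-:7]Cc1ccccc1`. There, C6 bears its methyl group and a triple bond to N4. N4 has a formal positive charge, and N7 has a formal negative charge and bears the benzyl group.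

Geometries from B3LYP-D3(BJ)/def2-SVP; on them electronic energies in the gas phase, barriers from the reactant at its lowest located minimum. This step's barrier reads 43.2 kcal/mol at B3LYP-D3(BJ)/def2-SVP and 39.8 kcal/mol at B3LYP-D3(BJ)/def2-TZVP, a move by -3.4 kcal/mol. Eight of ten of the 171 steps of its class computed alike show a move between -3.8 kcal/mol and -3.1 kcal/mol, with a median of -3.5 kcal/mol: this step lies inside that span. A next step of this class computed alike: its barrier at B3LYP-D3(BJ)/def2-SVP plus the class's median, give or take 0.4 kcal/mol, is what to expect at B3LYP-D3(BJ)/def2-TZVP: it held in eight of ten or more of these steps. On this step itself 43.2 kcal/mol with the median added gives 39.7 kcal/mol, 0.1 kcal/mol from the 39.8 kcal/mol at B3LYP-D3(BJ)/def2-TZVP: within that allowance; without the median added the miss is 3.4 kcal/mol; this step is itself among the 171 steps counted.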